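How high is the barrier of this step, when one saddle point can be quoted as several different numbers?

Let us begin with the drawing, since everything else hangs on it: `C[C:1]1=[CH:8][C:5](=O)[C@@:9]1(C)C1CC1>>C/[C:1]([CH:8]=[C:5]=O)=[C:9](/C)C1CC1`. The reactant holds a four-membered ring with a carbonyl group in it. C9 is the saturated ring carbon; it carries a methyl group and a cyclopropyl group and is bonded to the carbonyl carbon C5. On the far side of the ring, C1 carries a methyl group and shares the ring double bond with C8, which carries one hydrogen.

Now compare the two sides of the arrow. The product is an open chain, and the cyclopropyl group is drawn unchanged. C5-C9 breaks. C5-C8 rises to a double bond, C1-C9 rises to a double bond, and C8-C1 drops to a single bond. C5 ends up with double bonds to both oxygen and C8.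

The step drawn here, read from left to right, is an electrocyclic ring opening of a cyclobutenone to a vinylketene.

That gives us two questions. How high is the saddle point above the reactant? And where does the number stand as each kind of energy replaces the one before?

We need a reference point for both. The level is ωB97M-V/def2-TZVP//B3LYP-D3(BJ)/def2-SVP in the gas phase, the energies are given in electronic energy and a barrier is counted from the reactant at its lowest located minimum, unless something else is named.

Start with the bare electronic energy, where the step has a barrier of 32.1 kcal/mol above the reactant at its lowest located minimum, in electronic energy at ωB97M-V/def2-TZVP//B3LYP-D3(BJ)/def2-SVP in the gas phase. Zero-point energy is the next stage, and there the step has a barrier of 30.3 kcal/mol above the reactant at its lowest located minimum, in electronic energy with zero-point energy at ωB97M-V/def2-TZVP//B3LYP-D3(BJ)/def2-SVP in the gas phase. Enthalpy comes next, with a barrier of 30.4 kcal/mol above the reactant at its lowest located minimum, in enthalpy at ωB97M-V/def2-TZVP//B3LYP-D3(BJ)/def2-SVP in the gas phase. Moving on to free energy, the calculation gives a barrier of 29.9 kcal/mol above the reactant at its lowest located minimum, in free energy (harmonic, 1 atm) at ωB97M-V/def2-TZVP//B3LYP-D3(BJ)/def2-SVP in the gas phase.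

The low modes need a word of their own. The treatment after Grimme gives each vibration an entropy between that of a harmonic oscillator and that of a free rotor, and the softer the vibration, the closer it comes to the rotor, while zero-point energy and enthalpy stay harmonic. With this treatment, the step has a barrier of 30.2 kcal/mol above the reactant at its lowest located minimum, in free energy (low modes after Grimme, 1 atm) at ωB97M-V/def2-TZVP//B3LYP-D3(BJ)/def2-SVP in the gas phase.

The last choice is the standard state. The harmonic treatment then gives a barrier of 29.9 kcal/mol above the reactant at its lowest located minimum, in free energy (harmonic, 1 M) at ωB97M-V/def2-TZVP//B3LYP-D3(BJ)/def2-SVP in the gas phase. With the low modes after Grimme, the step has a barrier of 30.2 kcal/mol above the reactant at its lowest located minimum, in free energy (low modes after Grimme, 1 M) at ωB97M-V/def2-TZVP//B3LYP-D3(BJ)/def2-SVP in the gas phase.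

Finally, where does the step lead? The step has a reaction energy of 4.8 kcal/mol between the minima at the two ends of the path, in electronic energy at ωB97M-V/def2-TZVP//B3LYP-D3(BJ)/def2-SVP in the gas phase. The path also shows a reaction energy of 3.2 kcal/mol between the minima at the two ends of the path, in electronic energy at B3LYP-D3(BJ)/def2-SVP in the gas phase.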